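For the step `COC(=O)C[C-:2]([N+:6]#[C:9]C)[CH:5]=[C:4](C)[CH3:7]>>COC(=O)C[C:2](/[N:6]=[CH:9]/C)=[CH:5]/[C:4](C)=[CH2:7]`, which bonds change, how far does the barrier move between two kinds of calculation, and what is to be allowed for on a next step of the same class?

H7-C9 forms and H7-C7 breaks.

The step drawn here, read from left to right, is a [1,6] shift of hydrogen from a methyl group, cis to the dipole on the far carbon of the vinyl group, to the nitrile carbon of a C-vinyl nitrile ylide, giving a 2-azatriene.

In the reactant, C2 carries the formal negative charge and N6 the formal positive charge, and N6 is triply bonded to C9, which bears a methyl group and no hydrogen. Besides N6, C2 bears the vinyl carbon C5 and a methylene group leading to the methyl ester. C5 carries one hydrogen and is double-bonded to C4, which bears two methyl groups; one of them is C7, the carbon that holds H7. Along the step, C7-C4 rises to a double bond, C5-C2 rises to a double bond and C4-C5 drops to a single bond. In the product, C9 bears the former H7 and its methyl group and is double-bonded to N6, C7 is a methylene end on C4, and both formal charges are gone.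

Counted from the reactant at its lowest located minimum: electronic energies, gas phase, geometries from B3LYP-D3(BJ)/def2-SVP throughout. Between B3LYP/def2-SVP and B3LYP-D3(BJ)/def2-SVP this step's barrier moves by -0.9 kcal/mol: from 12.7 kcal/mol to 11.8 kcal/mol. In its class 166 steps are computed alike, median move -1.9 kcal/mol; eight of ten are found in the span from -3.2 kcal/mol to -0.7 kcal/mol: this step lies inside that span. The barrier at B3LYP-D3(BJ)/def2-SVP of a next step computed alike is estimated by its barrier at B3LYP/def2-SVP with the class's median added, give or take 1.3 kcal/mol: in the class itself that held for eight of ten or more of the steps. By themselves this step's two barriers differ by 0.9 kcal/mol; the class's median added gives a sum of 10.8 kcal/mol, 1.0 kcal/mol away: within the allowance; on this step the median added makes the miss larger, not smaller. This step is one of the 166 steps counted.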